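`C[C:5](=O)[N:9](N)[CH2:8]CN`

Three groups sit on N9 of the reactant `C[C:5](=O)[N:9](N)[CH2:8]CN`: the acetyl group, bound through its carbonyl carbon C5; an amino group, bound through its nitrogen; and a two-carbon chain, bound through C8 and ending in a second amino group. Besides N9, C5 carries a methyl group and the carbonyl oxygen, and it bears no hydrogen as drawn. C8 is a methylene carbon: it carries H8, a second hydrogen and the aminomethyl end of the chain. The products are drawn as `NC/[CH:8]=[N:9]\N` and `C[CH:5]=O`. No formal charge is drawn on any atom of the three molecules.

Its class: steps of two public data sets, computed anew, in which bonds between the same elements form, break and change their order in the same pattern.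

Four bonds change, all of them among H8, C5, N9 and C8. C8-H8 breaks and C5-H8 forms. N9-C5 breaks as well, and this cuts the amide link, which turns one molecule into two. C8-N9 rises to a double bond. At the saddle point the reacting atoms H8, C5, N9 and C8 form a ring of four atoms. The new double bond makes the larger product a hydrazone, in which C8 bears one hydrogen and the aminomethyl group, and N9 bears the amino group. The new bond to hydrogen makes C5 an aldehyde carbon, and the smaller product is acetaldehyde. The nitrogen-nitrogen bond, the methyl group and the carbonyl oxygen keep their neighbours as drawn. The terminal amino group stands on the carbon next to C8, and none of its bonds is among those that change.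

The geometries come from B3LYP-D3(BJ)/def2-SVP; the barriers, electronic energies in the gas phase, count from the minimum at the reactant end of the path. -0.3 kcal/mol: by so much this step's barrier moves from M06-2X/def2-TZVP, 80.7 kcal/mol, to ωB97M-V/def2-TZVP, 80.4 kcal/mol. Eight of ten of the 86 steps of its class computed alike show a move between -2.0 kcal/mol and -0.3 kcal/mol, with a median of -1.1 kcal/mol: this step lies at the upper edge of that span. In eight of ten or more of these steps the class's median, added to the barrier at M06-2X/def2-TZVP, gave the barrier at ωB97M-V/def2-TZVP to within 0.9 kcal/mol: on a next step of the class computed alike allow for that much. For this step too the sum came within the allowance: 79.6 kcal/mol, 0.8 kcal/mol from its barrier at ωB97M-V/def2-TZVP; with nothing added the two barriers lie 0.3 kcal/mol apart; this step is one of the 86 steps counted.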